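`CC[C:7]#[N+:8][N-:4]C.COC[C:9](C)=[CH2:1]`

Let me take this from the structures. One molecule has an ethyl group on C7 and a methyl group on N4. N8 stands between them, with a formal plus charge, and N4 carries a formal minus charge. C7 is triple-bonded to N8. The other molecule has C9 carrying a methyl group and a methoxymethyl group. C9 is double-bonded to C1, a bare methylene end.

The reaction is `CC[C:7]#[N+:8][N-:4]C.COC[C:9](C)=[CH2:1]>>CC[C:7]1=[N:8][N:4](C)[CH2:1][C@:9]1(C)COC`.

The step drawn here, read from left to right, is a 1,3-dipolar cycloaddition of a nitrile imine to an alkene.

Two bonds form: C7-C9 and N4-C1. C9-C1 drops to a single bond, and C7-N8 drops to a double bond. The product ring has five atoms: C7, N8, N4, C1 and C9. The ethyl group stays on C7, the methyl group stays on N4, and C9 keeps both of its groups.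

Now my questions. How high is the barrier? From which point do I count it? How far does the number move when I change the level on fixed geometries? What does a surrounding medium do to it?

I need an energy now. The level is ωB97M-V/def2-TZVP//B3LYP-D3(BJ)/def2-SVP in the gas phase, the energies are given in electronic energy and a barrier is counted from the separated molecules, unless something else is named. This step has a barrier of 7.3 kcal/mol in electronic energy above the separated molecules at ωB97M-V/def2-TZVP//B3LYP-D3(BJ)/def2-SVP in the gas phase.

Now the zero. The two partners also form a complex, and that minimum is a starting point of its own. Counted from there, the step has a barrier of 11.1 kcal/mol in electronic energy above the complex of the two partners at ωB97M-V/def2-TZVP//B3LYP-D3(BJ)/def2-SVP in the gas phase.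

I also want the distance between the two zeros at the level of the geometries. Counted from the complex of the two partners the barrier in electronic energy at B3LYP-D3(BJ)/def2-SVP in the gas phase is 5.6 kcal/mol higher than counted from the separated molecules. One caution: in a basis of this size each partner borrows the other's basis functions once the two are close, which lowers the complex and the transition state by a few kcal/mol against the separated molecules (basis-set superposition).

I move on to the level and keep the structures fixed. What does each level give? With the saddle point and the minima on both sides kept as optimised at B3LYP-D3(BJ)/def2-SVP, the barrier in electronic energy above the separated molecules in the gas phase comes to 3.7 kcal/mol at B3LYP-D3(BJ)/def2-SVP, 3.4 kcal/mol at PBE0-D3(BJ)/def2-SVP, 7.1 kcal/mol at ωB97X-D/6-311+G(d,p), 6.2 kcal/mol at ωB97X-D/def2-SVP and 7.3 kcal/mol at ωB97M-V/def2-TZVP.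

I take the shifts one at a time. To begin with, from B3LYP-D3(BJ)/def2-SVP to PBE0-D3(BJ)/def2-SVP//B3LYP-D3(BJ)/def2-SVP the barrier, counted from the separated molecules, moves by 0.3 kcal/mol: the two values count as about the same; both barriers are in electronic energy in the gas phase. Next, from B3LYP-D3(BJ)/def2-SVP to ωB97X-D/def2-SVP//B3LYP-D3(BJ)/def2-SVP the barrier, counted from the separated molecules, rises by 2.5 kcal/mol; both barriers are in electronic energy in the gas phase. Then, from B3LYP-D3(BJ)/def2-SVP to ωB97X-D/6-311+G(d,p)//B3LYP-D3(BJ)/def2-SVP the barrier, counted from the separated molecules, rises by 3.4 kcal/mol; both barriers are in electronic energy in the gas phase.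

Last comes the medium, with two solvents and two models of each. For the first solvent, at B3LYP-D3(BJ)/def2-SVP, in electronic energy, a conductor-like polarizable continuum model of toluene in place of the gas phase moves the barrier, counted from the separated molecules, by 1.0 kcal/mol: the two values count as about the same. With its second model, at B3LYP-D3(BJ)/def2-SVP, in electronic energy, the SMD (solvation model based on density) continuum model of toluene in place of the gas phase raises the barrier, counted from the separated molecules, by 1.1 kcal/mol. I turn to the other solvent. There, at B3LYP-D3(BJ)/def2-SVP, in electronic energy, a conductor-like polarizable continuum model of acetonitrile in place of the gas phase raises the barrier, counted from the separated molecules, by 1.7 kcal/mol. With its second model, at B3LYP-D3(BJ)/def2-SVP, in electronic energy, the SMD (solvation model based on density) continuum model of acetonitrile in place of the gas phase raises the barrier, counted from the separated molecules, by 1.6 kcal/mol.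

Where does the step lead? The ring closure has a reaction energy of -57.3 kcal/mol in electronic energy between the minima at the two ends of the path at B3LYP-D3(BJ)/def2-SVP in the gas phase.

It also has a reaction energy of -64.6 kcal/mol in electronic energy between the minima at the two ends of the path at ωB97M-V/def2-TZVP//B3LYP-D3(BJ)/def2-SVP in the gas phase.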